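How high is the barrier of this step, and how far does that number differ from one level of theory to another?

Let us begin with the drawing: `C[C:7](C)=[S+:2][O-:1].O=C/[CH:6]=[CH:5]/c1ccco1>>C[C:7]1(C)[S:2][O:1][C@@H:5](c2ccco2)[C@@H:6]1C=O`. On the left, C7 carries two methyl groups and is double-bonded to S2, which carries O1; S2 has the formal positive charge and O1 the formal negative one. In the partner, C6 and C5 are the two carbons of the alkene: C6 bears the formyl group and C5 bears the furan ring. As drawn, from left to right, this step is a 1,3-dipolar cycloaddition of a sulfine (a thiocarbonyl oxide) to an alkene.

Two bonds form, C7-C6 and O1-C5. C7-S2 drops to a single bond, and so does C6-C5. In the product, C7, S2, O1, C5 and C6 make up a five-membered ring, with the formyl group on C6 and the furan ring on C5. The transition state between the two sides is exo, with the formyl C=O s-trans to the reacting C6-C5 double bond, and its reacting atoms form a ring of five atoms.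

That saddle point and the minima on both sides were optimised at B3LYP-D3(BJ)/def2-SVP, and each further level below is a single point on those structures. So two questions are open. How high is the barrier at the level of the geometry? And what number does each further level give for the same saddle point?

Before any number: energies are given in electronic energy at B3LYP-D3(BJ)/def2-SVP in the gas phase, unless something else is named, and a barrier is counted from the separated molecules. The calculation arrives at a 10.1 kcal/mol barrier in electronic energy above the separated molecules at B3LYP-D3(BJ)/def2-SVP in the gas phase. For the whole step, from left to right, it finds a reaction energy of -26.2 kcal/mol in electronic energy between the separate, relaxed molecules of the two sides at B3LYP-D3(BJ)/def2-SVP in the gas phase.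

Take a change of basis set alone. The same structures now carry a 10.5 kcal/mol barrier in electronic energy above the separated molecules at B3LYP-D3(BJ)/6-31G(d)//B3LYP-D3(BJ)/def2-SVP in the gas phase. The step as a whole comes with a reaction energy of -24.6 kcal/mol in electronic energy between the separate, relaxed molecules of the two sides at B3LYP-D3(BJ)/6-31G(d)//B3LYP-D3(BJ)/def2-SVP in the gas phase. Set against the geometry's own level, going from B3LYP-D3(BJ)/def2-SVP to B3LYP-D3(BJ)/6-31G(d)//B3LYP-D3(BJ)/def2-SVP, in electronic energy in the gas phase, moves the barrier, counted from the separated molecules, by 0.4 kcal/mol, which counts as about the same.

Now keep the basis set of the geometry's own level and change the density functional. Here the saddle point stands at a 15.0 kcal/mol barrier in electronic energy above the separated molecules at ωB97X-D/def2-SVP//B3LYP-D3(BJ)/def2-SVP in the gas phase. The two sides are separated by a reaction energy of -34.3 kcal/mol in electronic energy between the separate, relaxed molecules of the two sides at ωB97X-D/def2-SVP//B3LYP-D3(BJ)/def2-SVP in the gas phase. As a shift, going from B3LYP-D3(BJ)/def2-SVP to ωB97X-D/def2-SVP//B3LYP-D3(BJ)/def2-SVP, in electronic energy in the gas phase, raises the barrier, counted from the separated molecules, by 4.9 kcal/mol.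

The remaining level differs from the geometry's own in both density functional and basis set. It yields a 21.2 kcal/mol barrier in electronic energy above the separated molecules at ωB97M-V/def2-TZVP//B3LYP-D3(BJ)/def2-SVP in the gas phase. For the whole step it yields a reaction energy of -22.3 kcal/mol in electronic energy between the separate, relaxed molecules of the two sides at ωB97M-V/def2-TZVP//B3LYP-D3(BJ)/def2-SVP in the gas phase. As a shift, going from B3LYP-D3(BJ)/def2-SVP to ωB97M-V/def2-TZVP//B3LYP-D3(BJ)/def2-SVP, in electronic energy in the gas phase, raises the barrier, counted from the separated molecules, by 11.1 kcal/mol.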